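`N#CC[C:7]1([F:4])[N:6]=[N:9]1>>N#CC[C:7][F:4].[N:6]#[N:9]`

`CC(C)(C)OC[C:7]1(F)[N:6]=[N:9]1>>CC(C)(C)OC[C:7]F.[N:6]#[N:9]`

One class holds both reactions shown: taken from left to right as drawn, either one is a loss of dinitrogen from a diazirine to a carbene.

One group separates the two structures: where the cyano member has a cyano group, the tert-butoxy member has a tert-butoxy group. The left-hand side of each reaction is a single molecule, a three-membered ring of C7, N6 and N9 with a double bond between N6 and N9. Outside the ring, C7 bears a fluorine atom and a methylene carbon, and the changed group stands on that methylene carbon. The right-hand side of each reaction holds two molecules: dinitrogen, made up of N6 and N9, and the carbene, in which C7 is bonded to the fluorine atom and the methylene carbon alone. Two bonds are gone on the right-hand side, C7-N6 and C7-N9, and with them the ring. The right-hand side has one bond that the left-hand side lacks, the third bond between N6 and N9: N6-N9 is a triple bond there. The changed group is bonded to none of C7, N6 and N9: on both sides of both reactions, the methylene carbon stands between it and C7.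

Both reaction energies are defined alike: the difference between the separate, relaxed molecules of the two sides, with the left-hand side subtracted; which member has the lower, that is the more negative, reaction energy is said only for differences above 1.0 kcal/mol; the level B3LYP-D3(BJ)/def2-SVP and electronic energy are common to the four reaction energies; the structures of reactants and products were optimised once, in the gas phase, and both media use them.

For the reaction energy in the gas phase the calculation returns 12.1 kcal/mol for the cyano member and 14.0 kcal/mol for the tert-butoxy member: a difference of 1.9 kcal/mol, and the cyano member lies lower.

In a conductor-like polarizable continuum model of acetonitrile the cyano member shows a reaction energy of 10.6 kcal/mol, the tert-butoxy member one of 12.0 kcal/mol: a difference of 1.4 kcal/mol, and the cyano member lies lower.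

The difference, the tert-butoxy member's reaction energy less the cyano member's, is what a formal exchange would cost or give: the tert-butoxy member's reaction forwards together with the cyano member's backwards.

Putting the conductor-like model of acetonitrile in place of the gas phase shifts the cyano member's reaction energy by -1.5 kcal/mol and the tert-butoxy member's by -2.0 kcal/mol; with its sign, the difference is +1.9 kcal/mol before and +1.4 kcal/mol after the change, 0.5 kcal/mol apart.

For 75 pairs from 57 reactions of the class, signs aside, the median is 1.6 kcal/mol for a reaction energy's shift and 0.3 kcal/mol for a difference's change, and 0.5 kcal/mol bounds the change in eight pairs out of ten; 55 pairs can be ranked in the gas phase, and in the conductor-like model of acetonitrile the ranking is unchanged in 53, reversed in none and lost, as too close, in 2; this pair was itself counted.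

For one more pair from the class, carry the difference in the gas phase over unchanged; eight times out of ten the difference in the conductor-like model of acetonitrile lies within 0.5 kcal/mol of that; in 53 of the 55 ranked pairs the lower member stays the same; for a single reaction energy the median shift is 1.6 kcal/mol, two times the difference's 0.3 kcal/mol or more; the counts compare one setting with the other and give no verdict on the continuum model.

This pair's own difference changes by 0.5 kcal/mol between the two settings, within the rule's 0.5 kcal/mol; the ranking is the same both times: the cyano member lies lower in the gas phase and in the conductor-like model of acetonitrile.

How often such an estimate holds was counted on some computed cases of the class; for further cases it may hold less often.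

With the geometries unchanged, a better level, ωB97M-V/def2-TZVP, gives gas-phase reaction energies of +5.9 kcal/mol for the cyano member and +6.9 kcal/mol for the tert-butoxy member.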